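`CC(C)C[C:1](=[CH2:8])[CH2:5][O:2][S@:6](C)=O`

Bonds to make and break: C8-S6 has to form and C5-O2 has to break, in `CC(C)C[C:1](=[CH2:8])[CH2:5][O:2][S@:6](C)=O>>CC(C)C[C:1]([CH2:8][S@@:6](C)(=O)=[O:2])=[CH2:5]`.

As drawn, from left to right, this step is a [2,3] rearrangement of an allyl sulfinate to an allyl sulfone.

Note to self, the reactant as drawn: one open-chain molecule. S6 carries a methyl group, a doubly bonded oxygen and O2, and it is a stereocentre. O2 links S6 to the methylene carbon C5. C5 sits on C1, and C1 also bears an isobutyl group and the terminal methylene C8, joined to it by a double bond. C8 is the carbon that S6 has to reach. Alongside the two bonds above, C1-C5 rises to a double bond, C8-C1 drops to a single bond and O2-S6 rises to a double bond. At the saddle point the reacting atoms C8, C1, C5, O2 and S6 form a ring of five atoms. The product is a sulfone: S6 now bears C8, the methyl group and two doubly bonded oxygens, C8 is a methylene between S6 and C1, and C5 is a terminal methylene.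

One level throughout, B3LYP-D3(BJ)/def2-SVP, gas phase, geometries and harmonic frequencies included; in this class one molecule passes through the saddle point; each barrier is taken from the reactant at its lowest located minimum. At absolute zero the vibrations still hold energy, the zero-point energy; its change up to the saddle point corrects the electronic barrier. This step's barrier is 35.3 kcal/mol in electronic energy and 34.3 kcal/mol with zero-point energy: a correction of -1.0 kcal/mol. 48 of this class's steps give a median correction of -1.1 kcal/mol; their middle four fifths span -1.4 kcal/mol to -0.9 kcal/mol; the step told here lies inside that range. With only the electronic barrier of a further step in hand: take off 1.1 kcal/mol, keep 0.3 kcal/mol as margin; at least four of five counted steps lay inside. Tried on this step: 35.3 kcal/mol with 1.1 kcal/mol taken off comes to 34.2 kcal/mol; the calculation gives 34.3 kcal/mol: 0.1 kcal/mol off, inside the margin.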